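`[CH2:8]=[NH+:6][CH2-:1].CS[C:5]#[CH:2]`

Question: when the group on C5 is varied across twelve members of one ring closure, which other quantity changes along with the barrier?

In every member the two carbons of the triple bond are C5 and C2: C2 bears a hydrogen and C5 bears the group that varies. The other reactant is `[CH2:8]=[NH+:6][CH2-:1]` throughout, a chain of C8, N6 and C1 with a positive charge drawn on N6 and a negative charge drawn on C1. For the methylthio member the reaction as drawn is `[CH2:8]=[NH+:6][CH2-:1].CS[C:5]#[CH:2]>>CS[C:5]1=[CH:2][CH2:8][NH:6][CH2:1]1`. Two bonds form, C8-C2 and C1-C5, and the reacting atoms form a ring of five atoms at the transition state. C2-C5 drops to a double bond and C8-N6 drops to a single bond. The varied group sits directly on a reacting atom, the carbon that joins C1.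

The members sort by the atom bound to C5. Oxygen stands there in methoxy and ethoxy, sulfur in methylthio, boron in dimethoxyboryl. A ring carbon stands there in 4-fluorophenyl, 4-methoxyphenyl, 2-pyridyl, 3-pyridyl, 2-thienyl and cyclopropyl. A methylene carbon carrying oxygen stands there in methoxymethyl and hydroxymethyl.

How high is the barrier in these groups? Energies are given in electronic energy at ωB97M-V/def2-TZVP//B3LYP-D3(BJ)/def2-SVP in the gas phase and a barrier is counted from the separated molecules, unless something else is named. Setting sulfur beside oxygen on C5, the barrier in electronic energy above the separated molecules at ωB97M-V/def2-TZVP//B3LYP-D3(BJ)/def2-SVP in the gas phase for the methylthio member, -2.4 kcal/mol, is lower than that for the methoxy member, 0.6 kcal/mol. Setting a ring beside a methylene group, the barrier in electronic energy above the separated molecules at ωB97M-V/def2-TZVP//B3LYP-D3(BJ)/def2-SVP in the gas phase for the 4-fluorophenyl member, 1.2 kcal/mol, is higher than that for the methoxymethyl member, -0.7 kcal/mol. Across a ring and an oxygen group, the barrier in electronic energy above the separated molecules at ωB97M-V/def2-TZVP//B3LYP-D3(BJ)/def2-SVP in the gas phase for the 3-pyridyl member, 0.5 kcal/mol, and that for the ethoxy member, 1.0 kcal/mol, are about the same. Between two further rings, the barrier in electronic energy above the separated molecules at ωB97M-V/def2-TZVP//B3LYP-D3(BJ)/def2-SVP in the gas phase for the 2-thienyl member, 1.3 kcal/mol, and that for the 4-methoxyphenyl member, 2.2 kcal/mol, are about the same. For a methylene group and a ring once more, the barrier in electronic energy above the separated molecules at ωB97M-V/def2-TZVP//B3LYP-D3(BJ)/def2-SVP in the gas phase for the hydroxymethyl member, -0.9 kcal/mol, and that for the 2-pyridyl member, -1.0 kcal/mol, are about the same. With boron on C5, the lowest barrier in electronic energy above the separated molecules at ωB97M-V/def2-TZVP//B3LYP-D3(BJ)/def2-SVP in the gas phase in the series is -4.4 kcal/mol, for the dimethoxyboryl member. The three-membered ring on C5 comes with a barrier for the cyclopropyl member of 2.4 kcal/mol in electronic energy above the separated molecules at ωB97M-V/def2-TZVP//B3LYP-D3(BJ)/def2-SVP in the gas phase. The twelve members span a range of 6.8 kcal/mol between the lowest and the highest value of the barrier in electronic energy above the separated molecules at ωB97M-V/def2-TZVP//B3LYP-D3(BJ)/def2-SVP in the gas phase in the series.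

Now the reaction energies. On the oxygen side stands a reaction energy of -98.0 kcal/mol in electronic energy between the separate, relaxed molecules of the two sides at ωB97M-V/def2-TZVP//B3LYP-D3(BJ)/def2-SVP in the gas phase for the methoxy member. On the boron side stands a reaction energy of -81.8 kcal/mol in electronic energy between the separate, relaxed molecules of the two sides at ωB97M-V/def2-TZVP//B3LYP-D3(BJ)/def2-SVP in the gas phase for the dimethoxyboryl member. Does the reaction energy go along with the barrier here?

Among the twelve members, in twenty-five of the forty-four pairs that differ in both, the lower barrier in electronic energy above the separated molecules at ωB97M-V/def2-TZVP//B3LYP-D3(BJ)/def2-SVP in the gas phase goes with the lower reaction energy between the separate, relaxed molecules of the two sides, in the other nineteen with the higher: the two do not go one way together; in six further pairs the barrier differs though the reaction energy does not.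

Next come the distances at the transition state. With oxygen on C5, C8-C2 at the transition state of the methoxy member, 2.73 Å, is longer than C1-C5, 2.45 Å, and C1-C5 at the transition state of the ethoxy member, 2.44 Å, is shorter than C8-C2, 2.71 Å. With sulfur on C5, C1-C5 at the transition state of the methylthio member, 2.62 Å, is longer than C8-C2, 2.51 Å. With boron on C5, C8-C2 at the transition state of the dimethoxyboryl member, 2.41 Å, is shorter than C1-C5, 2.68 Å. Among the ring carbons, C8-C2 at the transition state of the 2-pyridyl member, 2.45 Å, is shorter than C1-C5, 2.65 Å, and C8-C2 at the transition state of the cyclopropyl member, 2.50 Å, and C1-C5, 2.51 Å, are about the same. Now the C8-C2 distance.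

Among the twelve members, in nineteen of the thirty-six pairs that differ in both, the lower barrier in electronic energy above the separated molecules at ωB97M-V/def2-TZVP//B3LYP-D3(BJ)/def2-SVP in the gas phase goes with the shorter C8-C2 distance at the transition state, in the other seventeen with the longer: the two do not go one way together; in fourteen further pairs the barrier differs though that distance does not.

Now the C1-C5 distance.

Among the twelve members, in twenty-seven of the thirty-nine pairs that differ in both, the lower barrier in electronic energy above the separated molecules at ωB97M-V/def2-TZVP//B3LYP-D3(BJ)/def2-SVP in the gas phase goes with the longer C1-C5 distance at the transition state, in the other twelve with the shorter: the two do not go one way together; in eleven further pairs the barrier differs though that distance does not.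

How far have the two new bonds come at the transition state? The bond orders are of Wiberg's kind, in the IAO basis, at B3LYP-D3(BJ)/def2-SVP. In the calculation, the transition state is early in all twelve members. For the oxygen group, at the transition state of the methoxy member, C1-C5 and C8-C2 are about equally far along. The sulfur group gives this clause: C8-C2 and C1-C5 are about equally far along at the transition state of the methylthio member. The three-membered ring likewise: at the transition state of the cyclopropyl member, C8-C2 and C1-C5 are about equally far along. With boron on C5, C8-C2 has covered 19% of the way to its product bond order at the transition state of the dimethoxyboryl member, and C1-C5 has covered 10% of the way to its product bond order.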